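`CC(=O)N[c:1]1nc[cH:6][n:2][n:5]1.Clc1ccc([C:8]#[CH:7])cc1`

We have four bonds on this board, C1-C8 and C6-C7 to make, C1-N5 and N2-C6 to break, in the reaction `CC(=O)N[c:1]1nc[cH:6][n:2][n:5]1.Clc1ccc([C:8]#[CH:7])cc1>>CC(=O)N[c:1]1nc[cH:6][cH:7][c:8]1-c1ccc(Cl)cc1.[N:2]#[N:5]`. Let us walk round the structures slowly. The ring of `CC(=O)N[c:1]1nc[cH:6][n:2][n:5]1` has six atoms, and C1 and C6 stand opposite each other in it. C1 carries the acetylated amino group, and C6 carries a hydrogen. On one side of the ring, between these two carbons, sit N5 and N2, bonded to each other. On the other side sit a ring nitrogen and a ring carbon with its hydrogen. In `[CH:7]#[C:8]c1ccc(Cl)cc1` the two alkyne carbons are C7, which carries a hydrogen, and C8, which carries the chlorophenyl ring. C8 bonds to C1 and C7 bonds to C6, so a new ring of six atoms closes. In `CC(=O)N[c:1]1nc[cH:6][cH:7][c:8]1-c1ccc(Cl)cc1` C1 and C8 are neighbours, each with its group, and N5 and N2 have left as `N#N`.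

As drawn, from left to right, this step is a Diels-Alder reaction of a triazine or pyridazine with an alkyne in which dinitrogen leaves in the same kinetic step. From the saddle point the path followed at this level leads down to the aromatic ring and dinitrogen and passes the bicyclic adduct's geometry without stopping at a minimum.

All the structures we talk about come from one optimisation: the saddle point and the minima on both sides are optimised at B3LYP-D3(BJ)/def2-SVP in the gas phase. Every other level on this board is a single point on those structures. Three questions go up now. How high is the barrier at each level? How much energy lies between the two sides at each level? And how far does each barrier lie from the barrier at the level that found the structures?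

The setting, unless another is named: electronic energy, B3LYP-D3(BJ)/def2-SVP, the gas phase, with a barrier measured from the separated molecules. We begin at the level that found the structures, which has a barrier of 15.6 kcal/mol in electronic energy above the separated molecules at B3LYP-D3(BJ)/def2-SVP in the gas phase.

Now we hold the structures fixed and take the other levels one after another, by functional and then by basis set. The first single point on the board brings a barrier of 29.0 kcal/mol in electronic energy above the separated molecules at B3LYP/6-31G(d)//B3LYP-D3(BJ)/def2-SVP in the gas phase. Beside it we write a barrier of 19.8 kcal/mol in electronic energy above the separated molecules at B3LYP-D3(BJ)/def2-TZVP//B3LYP-D3(BJ)/def2-SVP in the gas phase. The next line on the board holds a barrier of 20.1 kcal/mol in electronic energy above the separated molecules at M06-2X/6-31G(d)//B3LYP-D3(BJ)/def2-SVP in the gas phase. Under it goes a barrier of 24.0 kcal/mol in electronic energy above the separated molecules at M06-2X/def2-TZVP//B3LYP-D3(BJ)/def2-SVP in the gas phase. The last line carries a barrier of 24.8 kcal/mol in electronic energy above the separated molecules at ωB97X-D/def2-TZVP//B3LYP-D3(BJ)/def2-SVP in the gas phase.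

Now the two ends of the step, with `CC(=O)Nc1nccnn1` and `C#Cc1ccc(Cl)cc1` on one side and `CC(=O)Nc1ncccc1-c1ccc(Cl)cc1` and `N#N` on the other. The level of the structures has a reaction energy of -94.5 kcal/mol in electronic energy between the separate, relaxed molecules of the two sides at B3LYP-D3(BJ)/def2-SVP in the gas phase. We take the single points in the same order, and the first of them brings a reaction energy of -89.9 kcal/mol in electronic energy between the separate, relaxed molecules of the two sides at B3LYP/6-31G(d)//B3LYP-D3(BJ)/def2-SVP in the gas phase. Beside it we write a reaction energy of -93.8 kcal/mol in electronic energy between the separate, relaxed molecules of the two sides at B3LYP-D3(BJ)/def2-TZVP//B3LYP-D3(BJ)/def2-SVP in the gas phase. The next line holds a reaction energy of -96.9 kcal/mol in electronic energy between the separate, relaxed molecules of the two sides at M06-2X/6-31G(d)//B3LYP-D3(BJ)/def2-SVP in the gas phase. Under it goes a reaction energy of -95.8 kcal/mol in electronic energy between the separate, relaxed molecules of the two sides at M06-2X/def2-TZVP//B3LYP-D3(BJ)/def2-SVP in the gas phase. The last line carries a reaction energy of -96.2 kcal/mol in electronic energy between the separate, relaxed molecules of the two sides at ωB97X-D/def2-TZVP//B3LYP-D3(BJ)/def2-SVP in the gas phase.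

That leaves the distance of each barrier from the barrier we started with, and we go down the board once more in the same order. On the first line, with B3LYP-D3(BJ)/def2-SVP as the reference, B3LYP/6-31G(d)//B3LYP-D3(BJ)/def2-SVP gives a barrier, counted from the separated molecules, that is 13.4 kcal/mol higher, in electronic energy in the gas phase. On the second line, with B3LYP-D3(BJ)/def2-SVP as the reference, B3LYP-D3(BJ)/def2-TZVP//B3LYP-D3(BJ)/def2-SVP gives a barrier, counted from the separated molecules, that is 4.2 kcal/mol higher, in electronic energy in the gas phase. On the third line, with B3LYP-D3(BJ)/def2-SVP as the reference, M06-2X/6-31G(d)//B3LYP-D3(BJ)/def2-SVP gives a barrier, counted from the separated molecules, that is 4.5 kcal/mol higher, in electronic energy in the gas phase. On the fourth line, with B3LYP-D3(BJ)/def2-SVP as the reference, M06-2X/def2-TZVP//B3LYP-D3(BJ)/def2-SVP gives a barrier, counted from the separated molecules, that is 8.4 kcal/mol higher, in electronic energy in the gas phase. And on the fifth line, with B3LYP-D3(BJ)/def2-SVP as the reference, ωB97X-D/def2-TZVP//B3LYP-D3(BJ)/def2-SVP gives a barrier, counted from the separated molecules, that is 9.2 kcal/mol higher, in electronic energy in the gas phase.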